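I start with what is drawn. One molecule is `COC(=O)[CH:4]=[N+:9]=[N-:6]`. C4 carries the ester group and one hydrogen. C4 is double-bonded to N9, and N9 is double-bonded to the end nitrogen N6. N9 has a formal plus charge and N6 a formal minus charge. The other molecule is `C[C:7]#[C:3]C(F)F`. Its triple bond joins C7 and C3. C7 carries a methyl group. C3 carries a difluoromethyl group.

Now the ring. The three atoms C4, N9 and N6 have to close onto the two alkyne carbons. That makes a ring of five atoms. I see two ways to pair the ends.

Path 1 is `COC(=O)[CH:4]=[N+:9]=[N-:6].C[C:7]#[C:3]C(F)F>>COC(=O)[C@@H:4]1[N:9]=[N:6][C:3](C(F)F)=[C:7]1C`. Here C4-C7 forms and N6-C3 forms. The ester-bearing carbon ends up bonded to the methyl-bearing ring carbon.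

Path 2 is `COC(=O)[CH:4]=[N+:9]=[N-:6].C[C:7]#[C:3]C(F)F>>COC(=O)[C@H:4]1[N:9]=[N:6][C:7](C)=[C:3]1C(F)F`. Here C4-C3 forms and N6-C7 forms. The ester-bearing carbon ends up bonded to the difluoromethyl-bearing ring carbon. On both paths C4-N9 drops to a single bond and C3-C7 drops to a double bond.

Which pairing would someone pick from these drawings alone? The forecaster reasoned that C4 would be the nucleophilic end of the dipole. It reasoned that the difluoromethyl group would make the alkyne mildly electron-poor. It thought that the empty orbital of the alkyne would have its larger lobe on C7. The methyl group was thought to add a small push in that direction. The forecaster judged that C7 would be the electrophilic site. C3 should then pair with the nitrogen end. Path 1 would match this preference, and path 2 would pair the two electron-poor ends. The forecaster argued that path 2 would also set the ester-bearing carbon next to the difluoromethyl group. It reasoned that path 1 would set that carbon next to the methyl group. The forecaster expected that path 1 would have the lower barrier.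

The setting, unless another is named: electronic energy, ωB97M-V/def2-TZVP//B3LYP-D3(BJ)/def2-SVP, the gas phase; a barrier is measured from the complex of the two partners. The blind forecast that path 1 would have the lower barrier does not hold: the barrier in electronic energy above the complex of the two partners at ωB97M-V/def2-TZVP//B3LYP-D3(BJ)/def2-SVP in the gas phase on path 1, 24.8 kcal/mol, and that on path 2, 23.9 kcal/mol, are about the same.

I will follow each path to its saddle point now. By bond order is meant the Wiberg bond order in the IAO basis, by charge the IAO charge, at B3LYP-D3(BJ)/def2-SVP. On path 1 the optimised structure has lengths of 2.26 Å for C4-C7 and 2.22 Å for N6-C3 at the transition state of path 1. Path 2 shows lengths of 2.22 Å for C4-C3 and 2.27 Å for N6-C7 at the transition state of path 2. Both saddle points have the reacting atoms in a ring of five atoms, and in both the ester carbonyl group is s-trans to the C4-N9 bond. How far along are they? The transition state is early in both paths.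

I commit to the verdict on the gap here. The barrier in electronic energy above the complex of the two partners at ωB97M-V/def2-TZVP//B3LYP-D3(BJ)/def2-SVP in the gas phase of path 2 and that of path 1 lie 0.9 kcal/mol apart, which counts as about the same. Path 2 and path 1 lie too close to name a winner.

What can I compare at the two saddle points? I go to the charges. The two paths are about the same in the charge on C4 and the charge on N6, all at the transition state. The alkyne carbons remain. C3 is the partner of N6 on path 1 and the partner of C4 on path 2. Path 1 has -0.13 e on C3 at the transition state of path 1 and -0.01 e on C7. Path 2 has -0.13 e on C3 at the transition state of path 2 and -0.01 e on C7.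

I move on to the ring products. Each holds the ester group, the methyl group and the difluoromethyl group on its five-membered ring. They differ in where the two carbon substituents sit. The reaction energy in electronic energy between the minima at the two ends of the path at ωB97M-V/def2-TZVP//B3LYP-D3(BJ)/def2-SVP in the gas phase on path 1, -42.8 kcal/mol, is higher than that on path 2, -44.6 kcal/mol.

One last pair of barriers remains. Path 1 comes to a barrier of 23.9 kcal/mol in electronic energy above the complex of the two partners at B3LYP-D3(BJ)/def2-SVP in the gas phase on path 1. Path 2 comes to a barrier of 22.4 kcal/mol in electronic energy above the complex of the two partners at B3LYP-D3(BJ)/def2-SVP in the gas phase on path 2.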